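`CN=[C:7]=[N:8]C.c1ccc([C:2](=[O:4])[OH:1])nc1`

What does swapping the 3-cyanophenyl group on C2 for a 2-pyridyl group do to the addition of the acid to the carbodiimide?

Let us begin with the drawing of the 2-pyridyl member: `CN=[C:7]=[N:8]C.c1ccc([C:2](=[O:4])[OH:1])nc1>>C/N=[C:7](/[NH:8]C)[O:4][C:2](c1ccccn1)=[O:1]`. The acid carries two oxygens on C2: O4 as the carbonyl oxygen and O1 as the hydroxyl oxygen, which holds H1. The partner is `CN=[C:7]=[N:8]C`, where C7 is the central carbon and N8 is one of its two nitrogens. In this step N8-H1 forms, C7-O4 forms and O1-H1 breaks. The group that varies stands on C2, next to the reacting oxygens O1 and O4. In `[O:4]=[C:2]([OH:1])c1ccccn1` it is the 2-pyridyl group, whose ring nitrogen stands next to the ring carbon bearing C2. In `N#Cc1cccc(C(=O)O)c1` it is the 3-cyanophenyl group.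

From these structures, the forecaster reasoned that the barrier would depend on how readily the acid releases H1 and how willing O4 is to give electrons to C7. It thought the two groups would be fairly close on acidity alone. It reasoned that the difference would come from the ring nitrogen beside the carboxyl group. In the free 2-pyridyl acid, H1 should turn toward that nitrogen in an internal contact, and that contact would have to be given up. In the transition state the same nitrogen should repel the negatively charged oxygens slightly. The forecaster concluded that both effects would raise the barrier of the 2-pyridyl member alone. The forecaster expected the 3-cyanophenyl member to have the lower barrier, and it guessed the size of the gap.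

The level is ωB97M-V/def2-TZVP//B3LYP-D3(BJ)/def2-SVP in the gas phase and the energies are given in electronic energy, unless something else is named; a barrier is counted from the separated molecules. The blind forecast that the 3-cyanophenyl member would have the lower barrier holds: the barrier in electronic energy above the separated molecules at ωB97M-V/def2-TZVP//B3LYP-D3(BJ)/def2-SVP in the gas phase for the 2-pyridyl member, 5.9 kcal/mol, is higher than that for the 3-cyanophenyl member, 3.8 kcal/mol. On the size of the gap, the blind forecast of 1.5 kcal/mol for the gap by which the 3-cyanophenyl member would lie below the other, both barriers taken in electronic energy above the separated molecules at ωB97M-V/def2-TZVP//B3LYP-D3(BJ)/def2-SVP in the gas phase, came out 0.6 kcal/mol too small, which counts as a hit. Set side by side, the barrier in electronic energy above the separated molecules at ωB97M-V/def2-TZVP//B3LYP-D3(BJ)/def2-SVP in the gas phase of the 2-pyridyl member lies 2.1 kcal/mol above that of the 3-cyanophenyl member.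

Now the transition states, one bond at a time. Start with O1-H1, the bond on the oxygen that C2 carries. At that bond, O1-H1 at the transition state of the 3-cyanophenyl member, 1.42 Å, is longer than that bond at the transition state of the 2-pyridyl member, 1.37 Å. The bond orders are of Wiberg's kind, in the IAO basis, at B3LYP-D3(BJ)/def2-SVP. For the remaining comparisons, the two members are about the same in the N8-H1 distance, the C7-O4 distance, the mean share of their change in bond order that the three forming and breaking bonds have made and the synchronicity, all at the transition state. In full, the 2-pyridyl member has lengths of 1.15 Å for N8-H1 and 2.12 Å for C7-O4 and 1.37 Å for O1-H1 at the transition state of the 2-pyridyl member, and the 3-cyanophenyl member has lengths of 1.12 Å for N8-H1 and 2.13 Å for C7-O4 and 1.42 Å for O1-H1 at the transition state of the 3-cyanophenyl member.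

Within each member, the bonds can be set against one another. N8-H1 is further along than C7-O4 at the transition state of the 2-pyridyl member, and O1-H1 and N8-H1 are about equally far along at the transition state of the 2-pyridyl member. At the transition state of the 3-cyanophenyl member, C7-O4 is less advanced than N8-H1, and O1-H1 and N8-H1 are about equally far along at the transition state of the 3-cyanophenyl member. Along the path, the transition state is central in both members.

As for where the step ends, the reaction energy in electronic energy between the separate, relaxed molecules of the two sides at ωB97M-V/def2-TZVP//B3LYP-D3(BJ)/def2-SVP in the gas phase for the 3-cyanophenyl member, -18.5 kcal/mol, and that for the 2-pyridyl member, -18.9 kcal/mol, are about the same. Finally, the barrier in electronic energy above the separated molecules at B3LYP-D3(BJ)/def2-SVP in the gas phase for the 3-cyanophenyl member, -1.7 kcal/mol, is lower than that for the 2-pyridyl member, 0.3 kcal/mol.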